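How high is the barrier of this step at each level of theory, when all the levels share one set of optimised structures?

The ring in which the bonds change, at the saddle point of `N/[CH:4]=[CH:2]\O.C=[CH:9][NH:3]N>>C=[CH:9][C@H:4](N)[C@H:2](O)[NH:3]N`, has four atoms: C9, C4, C2 and N3. In the reactant `N/[CH:4]=[CH:2]\O`, C2 and C4 share a double bond; C4 carries the amino group and C2 the hydroxy group. In the partner `C=[CH:9][NH:3]N`, N3 is bonded to a second nitrogen and to C9, and C9 is the inner carbon of a vinyl group. Round the ring, C9-C4 forms, N3-C2 forms and N3-C9 breaks, while C2-C4 drops to a single bond. The vinyl group thus ends up on C4 and N3 ends up on C2, so the product `C=C[C@H](N)[C@H](O)NN` has the amino and vinyl groups on one carbon and the hydroxy group on its neighbour, with the two nitrogens still bonded to each other.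

The saddle point and the minima on both sides were optimised at B3LYP-D3(BJ)/def2-SVP in the gas phase. Three further levels are single points on those geometries, taken here in this order: B3LYP/def2-SVP, M06-2X/def2-TZVP and ωB97M-V/def2-TZVP. Two questions are open. How high is the barrier at each level? And how far does each single point stand from the number at the geometry's own level?

Barriers are counted from the separated molecules; unless something else is named they are given in electronic energy, in the gas phase, at B3LYP-D3(BJ)/def2-SVP. On that footing the step has a 52.5 kcal/mol barrier in electronic energy above the separated molecules at B3LYP-D3(BJ)/def2-SVP in the gas phase. The opening single point yields a 59.5 kcal/mol barrier in electronic energy above the separated molecules at B3LYP/def2-SVP//B3LYP-D3(BJ)/def2-SVP in the gas phase. The next one yields a 55.6 kcal/mol barrier in electronic energy above the separated molecules at M06-2X/def2-TZVP//B3LYP-D3(BJ)/def2-SVP in the gas phase. The remaining one yields a 55.7 kcal/mol barrier in electronic energy above the separated molecules at ωB97M-V/def2-TZVP//B3LYP-D3(BJ)/def2-SVP in the gas phase.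

The second question takes the single points in the same order. Going from B3LYP-D3(BJ)/def2-SVP to B3LYP/def2-SVP//B3LYP-D3(BJ)/def2-SVP, in electronic energy in the gas phase, raises the barrier, counted from the separated molecules, by 7.0 kcal/mol. Next, going from B3LYP-D3(BJ)/def2-SVP to M06-2X/def2-TZVP//B3LYP-D3(BJ)/def2-SVP, in electronic energy in the gas phase, raises the barrier, counted from the separated molecules, by 3.1 kcal/mol. Finally, going from B3LYP-D3(BJ)/def2-SVP to ωB97M-V/def2-TZVP//B3LYP-D3(BJ)/def2-SVP, in electronic energy in the gas phase, raises the barrier, counted from the separated molecules, by 3.3 kcal/mol.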